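`O=[C:2]1[O:5][CH2:6][CH:3]=[CH:8][C@H:7]1c1ccncc1`

Notes to self, so I stop mixing these numbers up later. C7-C2 breaks and C6-O5 breaks, and those two are the only bonds that go. Then C7-C8 rises to a double bond, C3-C6 rises to a double bond, O5-C2 rises to a double bond, and C8-C3 drops to a single bond. No bond forms between atoms that were apart in the reactant.

The starting material is `O=C1OCC=C[C@H]1c1ccncc1`, a six-membered ring with an ester group built into it and a pyridine ring on the carbon next to the carbonyl. One molecule goes in and two come out: carbon dioxide, `O=C=O`, and the diene `C=C/C=C\c1ccncc1`. Everything happens in one saddle point, so there is a single structure to ask about.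

What is open: how high is that saddle point? And when somebody quotes "the barrier" for this step, which number do they mean? How far apart do the kinds of energy put it, and what does each move from one kind to the next do to the figure?

Convention for these notes: energies are given in electronic energy at ωB97M-V/def2-TZVP//B3LYP-D3(BJ)/def2-SVP in the gas phase, unless something else is named, and a barrier is counted from the reactant at its lowest located minimum.

For the loss of carbon dioxide, the calculation gives a 47.4 kcal/mol barrier in electronic energy above the reactant at its lowest located minimum at ωB97M-V/def2-TZVP//B3LYP-D3(BJ)/def2-SVP in the gas phase. That is the starting figure for everything below.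

Zero-point energy comes next, and the step then carries a 44.9 kcal/mol barrier in electronic energy with zero-point energy above the reactant at its lowest located minimum at ωB97M-V/def2-TZVP//B3LYP-D3(BJ)/def2-SVP in the gas phase. As a shift, going from electronic energy to electronic energy with zero-point energy at B3LYP-D3(BJ)/def2-SVP in the gas phase lowers the barrier, counted from the reactant at its lowest located minimum, by 2.5 kcal/mol.

Enthalpy is the following kind, and here the computed value is a 45.0 kcal/mol barrier in enthalpy above the reactant at its lowest located minimum at ωB97M-V/def2-TZVP//B3LYP-D3(BJ)/def2-SVP in the gas phase. Written as a shift, going from electronic energy to enthalpy at B3LYP-D3(BJ)/def2-SVP in the gas phase lowers the barrier, counted from the reactant at its lowest located minimum, by 2.4 kcal/mol.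

Now free energy. The free energy of activation is the difference in free energy between the transition state and the reactant, the quantity that goes into a rate expression.

The harmonic treatment comes out at a 45.6 kcal/mol barrier in free energy (harmonic, 1 atm) above the reactant at its lowest located minimum at ωB97M-V/def2-TZVP//B3LYP-D3(BJ)/def2-SVP in the gas phase. Seen from the electronic energy, going from electronic energy to free energy (harmonic, 1 atm) at B3LYP-D3(BJ)/def2-SVP in the gas phase lowers the barrier, counted from the reactant at its lowest located minimum, by 1.8 kcal/mol.

Next item is the treatment of low modes, where the calculation has a 45.1 kcal/mol barrier in free energy (low modes after Grimme, 1 atm) above the reactant at its lowest located minimum at ωB97M-V/def2-TZVP//B3LYP-D3(BJ)/def2-SVP in the gas phase. As a shift, going from electronic energy to free energy (low modes after Grimme, 1 atm) at B3LYP-D3(BJ)/def2-SVP in the gas phase lowers the barrier, counted from the reactant at its lowest located minimum, by 2.3 kcal/mol.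

The standard state is the remaining item on my list. Moving the harmonic free energy over to the other standard state, the step has a 45.6 kcal/mol barrier in free energy (harmonic, 1 M) above the reactant at its lowest located minimum at ωB97M-V/def2-TZVP//B3LYP-D3(BJ)/def2-SVP in the gas phase. With the low modes after Grimme at that same standard state, the saddle point carries a 45.1 kcal/mol barrier in free energy (low modes after Grimme, 1 M) above the reactant at its lowest located minimum at ωB97M-V/def2-TZVP//B3LYP-D3(BJ)/def2-SVP in the gas phase.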